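What could a forecaster see before any calculation? It had the drawn reaction, `C/C(c1ccncc1)=[C:2]1/[CH2:5][C:7](=O)[O:9]1>>CC(c1ccncc1)=[C:2]=[O:9].O=[C:7]=[CH2:5]`, and it was told which bonds change. Energies and distances stayed hidden from it.

The step drawn here, read from left to right, is a [2+2] cycloreversion of a 4-alkylidene beta-lactone to two ketenes.

Start with the drawing. The reactant holds a four-membered ring. C2, C5, C7 and O9 make up that ring. C2 carries a double bond to the ring-external carbon that bears the methyl group and the pyridine ring, C7 carries the carbonyl oxygen, and C5 is the methylene between C2 and C7. C5-C2 and C7-O9 break. C2 keeps O9 in `CC(=C=O)c1ccncc1`, and C7 keeps C5 in `C=C=O`.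

The forecaster reasoned that this exchange of one ring for two ketenes would cost a great deal of enthalpy. To the forecaster that cost should govern the barrier, and the transition state should lie late on the path. The two ring bonds were expected to stretch out of step. The forecaster reasoned that ring closure would make the carbon-carbon bond first and the carbon-oxygen bond last. Read in reverse, C7-O9 should be long and largely broken at the transition state, and C5-C2 should be stretched but still clearly interacting.

What has to be known first, then, is how far each ring bond has really stretched. A distance at the saddle point means something only beside its starting value. The optimised reactant has a C5-C2 distance of 1.51 Å at the reactant end of the path, and the saddle point has a C5-C2 distance of 1.64 Å at the transition state. The forecast of 1.85 Å for C5-C2 was 0.21 Å too long.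

And the other ring bond? The path starts from a C7-O9 distance of 1.39 Å at the reactant end of the path and reaches the saddle point with a C7-O9 distance of 2.48 Å at the transition state. The forecast of 2.10 Å for C7-O9 was 0.38 Å too short.

Next comes the question of height, and before any height can be read, its convention has to be fixed. Barriers are counted from the minimum at the reactant end of the path; unless something else is named they are given in free energy (low modes after Grimme, 1 atm), in the gas phase, at ωB97M-V/def2-TZVP//B3LYP-D3(BJ)/def2-SVP. For the two ends of the path the calculation gives a reaction energy of 17.8 kcal/mol in free energy (low modes after Grimme, 1 atm) between the minima at the two ends of the path at ωB97M-V/def2-TZVP//B3LYP-D3(BJ)/def2-SVP in the gas phase. How high is the saddle point, and how much does the answer depend on the method chosen? On the geometries optimised at B3LYP-D3(BJ)/def2-SVP, the saddle point's and those of the minima on both sides, the barrier in free energy (low modes after Grimme, 1 atm) above the minimum at the reactant end of the path in the gas phase comes to 43.3 kcal/mol at B3LYP-D3(BJ)/def2-SVP, 45.1 kcal/mol at B3LYP/6-31G(d), 47.5 kcal/mol at PBE0-D3(BJ)/def2-SVP, 44.2 kcal/mol at PBE0-D3(BJ)/def2-TZVP and 45.9 kcal/mol at ωB97M-V/def2-TZVP. The blind forecast of 44.0 kcal/mol for the barrier in free energy (low modes after Grimme, 1 atm) above the minimum at the reactant end of the path at ωB97M-V/def2-TZVP//B3LYP-D3(BJ)/def2-SVP in the gas phase was 1.9 kcal/mol too low, which counts as a hit.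

One question remains: where on the path does the saddle point stand? Lengths alone cannot say, and a measure of bonding is needed. Charges are IAO charges and bond orders are Wiberg bond orders in the IAO basis, at B3LYP-D3(BJ)/def2-SVP. The saddle point carries a bond order of 0.75 for C5-C2 at the transition state and a bond order of 0.12 for C7-O9. The same structure shows a bond order of 1.20 for C5-C7 and a bond order of 1.50 for O9-C2. O9 enters the path with a charge of -0.33 e on O9 at the reactant end of the path and stands at the saddle point with a charge of -0.52 e on O9 at the transition state.

How do those bond orders translate into progress along the path? C5-C2 has made 26% of its change in bond order. For the other ring bond, C7-O9 has made 88% of its change in bond order. Is there any stop on the way? Along the path the bonds change in one stage, with a synchronicity of 0.46 at the transition state. On average the two breaking bonds stand at 57% of their change in bond order at the transition state. The blind forecast that the transition state would be late does not hold: this is a central transition state.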